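`CC(C)(C)C[CH2:9][OH:3]`

Study notes, one step, read off the drawing. On C9 sit the hydroxyl oxygen O3, the two hydrogens H9a and H9b, and a methylene carbon whose other neighbour is a quaternary carbon carrying three methyl groups: `CC(C)(C)C[CH2:9][OH:3]>>[H]/[O+:3]=[C-:9]/CC(C)(C)C.[H][H]`. A class means here the same pattern of bonds that form, break or change their order, between the same elements; its members are steps of two public data sets, computed anew.

The reactant `CC(C)(C)C[CH2:9][OH:3]` is a primary alcohol with six carbons: a tert-butyl group at one end of a two-carbon chain, the hydroxyl group at the other. C9 is the chain carbon that holds the oxygen, and it starts out with four single bonds. O3 starts with two single bonds, one to C9 and one to its own hydrogen, which carries no label. The tert-butyl group and the methylene carbon next to C9 carry no labels either, and they are drawn the same on both sides of the arrow.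

Both hydrogens that react sit on the same carbon. C9-H9a breaks and C9-H9b breaks, H9a-H9b forms, and C9-O3 rises to a double bond. So two bonds break, one forms, and one changes its order. One reactant molecule gives two product molecules, and one of them is dihydrogen, `[H][H]`. The other is `[H]/[O+:3]=[C-:9]/CC(C)(C)C`: C9 now bears no hydrogen, keeps its methylene neighbour and has a formal negative charge, while O3 keeps its hydrogen and has a formal positive charge. At the saddle point C9, H9a and H9b form a three-membered ring, with C9-O3 outside it.

Counted from the minimum at the reactant end of the path: electronic energies, gas phase, geometries from B3LYP-D3(BJ)/def2-SVP throughout. At B3LYP/def2-SVP this step's barrier is 86.2 kcal/mol, at B3LYP-D3(BJ)/def2-SVP 85.8 kcal/mol: a move by -0.4 kcal/mol. Over 75 steps of the class, computed alike, that change has a median of -0.7 kcal/mol; its middle eight tenths run from -0.9 kcal/mol to -0.5 kcal/mol: this step lies over the upper end of that span. A next step of this class computed alike: its barrier at B3LYP/def2-SVP plus the class's median, give or take 0.2 kcal/mol, is what to expect at B3LYP-D3(BJ)/def2-SVP: it held in eight of ten or more of these steps. On this step itself 86.2 kcal/mol with the median added gives 85.5 kcal/mol, 0.3 kcal/mol from the 85.8 kcal/mol at B3LYP-D3(BJ)/def2-SVP: outside that allowance; with nothing added the two barriers lie 0.4 kcal/mol apart; this step is itself among the 75 steps counted.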